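Consider the groups around the reacting atoms in `C/[N+:4]([O-:3])=[CH:5]/C#N.C[C:7](C)=[N:6]C1CC1>>C[N:4]1[O:3][N:6](C2CC2)[C:7](C)(C)[C@@H:5]1C#N`. In the nitrone, C5 carries a cyano group and one hydrogen, while its neighbour N4 carries a methyl group and the oxygen O3; the formal positive charge stands on N4 and the formal negative charge on O3. In the imine, C7 carries two methyl groups and N6 carries a cyclopropyl group. Two bonds form, C5-C7 and O3-N6, and C5-N4 and C7-N6 each drop to a single bond. The drawn product `CN1ON(C2CC2)C(C)(C)[C@@H]1C#N` contains a ring of five atoms. The step drawn here, read from left to right, is a 1,3-dipolar cycloaddition of a nitrone to an imine. This way round is one of two ways in which these two partners could add; calculation alone does not settle which way such partners take in an experiment.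

The saddle point and the minima on both sides were optimised at B3LYP-D3(BJ)/def2-SVP, and each other level named below is a single point on those geometries. At the saddle point the reacting atoms form a ring of five atoms, in the endo arrangement. How high is the barrier at the geometry's own level? What do the other two levels give on the same structures? And how far does each of them stand from the first? The level is B3LYP-D3(BJ)/def2-SVP in the gas phase, the energies are given in electronic energy and a barrier is counted from the separated molecules, unless something else is named. For this saddle point the calculation finds a 29.1 kcal/mol barrier at B3LYP-D3(BJ)/def2-SVP in the gas phase, in electronic energy, above the separated molecules. A single point on the same structures yields a 27.9 kcal/mol barrier at PBE0-D3(BJ)/def2-SVP//B3LYP-D3(BJ)/def2-SVP in the gas phase, in electronic energy, above the separated molecules. The next single point yields a 30.7 kcal/mol barrier at ωB97X-D/def2-SVP//B3LYP-D3(BJ)/def2-SVP in the gas phase, in electronic energy, above the separated molecules.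

Now the two ends of the step, the separate reactants and the ring product. Here the optimised minima give an 8.1 kcal/mol reaction energy at B3LYP-D3(BJ)/def2-SVP in the gas phase, in electronic energy, between the separate, relaxed molecules of the two sides. The first single point returns a 1.8 kcal/mol reaction energy at PBE0-D3(BJ)/def2-SVP//B3LYP-D3(BJ)/def2-SVP in the gas phase, in electronic energy, between the separate, relaxed molecules of the two sides. The second returns a 1.1 kcal/mol reaction energy at ωB97X-D/def2-SVP//B3LYP-D3(BJ)/def2-SVP in the gas phase, in electronic energy, between the separate, relaxed molecules of the two sides.

What remains is the shift of the barrier against the geometry's own level, taken in the same order. Going from B3LYP-D3(BJ)/def2-SVP to PBE0-D3(BJ)/def2-SVP//B3LYP-D3(BJ)/def2-SVP, in electronic energy in the gas phase, lowers the barrier, counted from the separated molecules, by 1.2 kcal/mol. Going from B3LYP-D3(BJ)/def2-SVP to ωB97X-D/def2-SVP//B3LYP-D3(BJ)/def2-SVP, in electronic energy in the gas phase, raises the barrier, counted from the separated molecules, by 1.6 kcal/mol.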